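`C/[N+:9]([CH2-:6])=[CH:1]/C#N.C[CH:2]=[CH2:5]>>C[N:9]1[CH2:6][CH2:5][C@H:2](C)[C@@H:1]1C#N`

`C/[N+:9]([CH2-:6])=[CH:1]/C#N.FC(F)(F)[CH:2]=[CH2:5]>>C[N:9]1[CH2:6][CH2:5][C@H:2](C(F)(F)F)[C@@H:1]1C#N`

As drawn, from left to right, either reaction is a 1,3-dipolar cycloaddition of an azomethine ylide to an alkene.

The single change between the two structures lies in the alkene: the methyl member carries a methyl group on C2, and the trifluoromethyl member carries a trifluoromethyl group at that position. C2 is itself a reacting atom, one that gains a bond in the cycloaddition, and C5, its partner in the double bond, is an unsubstituted methylene end. The other reactant is the same molecule in both members: an azomethine ylide whose central nitrogen N9 bears a methyl group and a positive formal charge. One end of the ylide, C6, is a methylene carbon with the negative formal charge; the other end, C1, bears one hydrogen and a cyano group and is joined to N9 by a double bond. In both members, two new bonds form: C1-C2 and C6-C5. C2-C5 drops to a single bond. The double bond at N9 is drawn single in the products, and the formal charges on N9 and C6 are gone. No bond is drawn as breaking. Each product is a pyrrolidine, a saturated ring of five atoms with one nitrogen. In it, N9 keeps its methyl group, C1 keeps the cyano group and C2 keeps the group that differs between the members; C1 and C2 are stereocentres.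

The barriers are told in electronic energy, in the gas phase; one set of geometries, from B3LYP-D3(BJ)/def2-SVP, serves both levels; either member's barrier starts from the separated molecules; two barriers that lie 1.0 kcal/mol or less apart count as too close to call. The members are compared by their exo transition states, and the endo ones are left out.

For the methyl member the barrier at M06-2X/def2-TZVP is 3.1 kcal/mol, for the trifluoromethyl member it is 2.1 kcal/mol; with 1.0 kcal/mol between the two, the barriers are too close to call.

At ωB97M-V/def2-TZVP, the methyl member has a barrier of 3.4 kcal/mol and the trifluoromethyl member one of 2.2 kcal/mol: the trifluoromethyl member has the lower one, by 1.2 kcal/mol.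

The change from M06-2X/def2-TZVP to ωB97M-V/def2-TZVP moves the methyl member's barrier by +0.3 kcal/mol and the trifluoromethyl member's by +0.1 kcal/mol; the trifluoromethyl member's barrier less the methyl member's makes a gap of -1.0 kcal/mol before the change and of -1.2 kcal/mol after, a move of 0.2 kcal/mol.

Across 93 counted pairs of 110 reactions in this class, the median size of a barrier's move is 0.2 kcal/mol, that of a gap's move 0.2 kcal/mol; 0.4 kcal/mol or less holds for eight of ten gaps; 60 of the pairs have a gap that is called at M06-2X/def2-TZVP: at ωB97M-V/def2-TZVP the order is kept in 56 of these, turned round in none and too close to call in 4; the count holds this pair too.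

Turning to a further pair of the class, the gap at M06-2X/def2-TZVP stands for the gap at ωB97M-V/def2-TZVP, give or take 0.4 kcal/mol in eight cases of ten; the barriers themselves move no further in this class: 0.2 kcal/mol in the median against 0.2 kcal/mol; none of these numbers says how accurate either level is.

For this pair the gap's move is 0.2 kcal/mol: within the 0.4 kcal/mol of eight in ten; too close to call at M06-2X/def2-TZVP, the pair's order is called at ωB97M-V/def2-TZVP: the trifluoromethyl member has the lower barrier.

How often such an estimate holds was counted on some computed cases of the class; for further cases it may hold less often.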